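The question is how high the barrier of one aryl shift stands, and what number each kind of energy gives for the same saddle point. The step as drawn is `CS[C:5](=[S:8])[O:9][c:7]1cccc(-c2ccccc2Cl)c1>>CS[C:5]([S:8][c:7]1cccc(-c2ccccc2Cl)c1)=[O:9]`. On the left, C5 carries a methylthio group, a double bond to S8 and a single bond to O9. O9 is bonded to C7, a carbon of a benzene ring. That ring bears an ortho-chlorophenyl group at the position meta to C7. On the right, C7 is bonded to S8, O9 is double-bonded to C5, and C5 keeps its methylthio group. So C7-S8 forms and C7-O9 breaks, and in the same step O9-C5 rises to a double bond and C5-S8 drops to a single bond.

The step drawn here, read from left to right, is a 1,3 shift of an aryl group from oxygen to sulfur in O-aryl thiono compounds.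

Two questions stand open. How high is the saddle point between these two ends, and how does the figure move from one kind of energy to the next? Where does the step end, relative to its start?

Here the level is ωB97M-V/def2-TZVP//B3LYP-D3(BJ)/def2-SVP in the gas phase, energies are told in electronic energy and a barrier is measured from the minimum at the reactant end of the path, save where something else is named. The calculation finds a barrier of 41.6 kcal/mol at ωB97M-V/def2-TZVP//B3LYP-D3(BJ)/def2-SVP in the gas phase, in electronic energy, above the minimum at the reactant end of the path. That bare electronic energy is the starting point for the kinds that come next. Zero-point energy comes in now, with a barrier of 39.9 kcal/mol at ωB97M-V/def2-TZVP//B3LYP-D3(BJ)/def2-SVP in the gas phase, in electronic energy with zero-point energy, above the minimum at the reactant end of the path. The enthalpy of activation is the enthalpy of the saddle point minus that of the reactant minimum: the electronic difference with zero-point energy, thermal energy and the pressure-volume term included. The enthalpy of activation itself comes out as a barrier of 39.9 kcal/mol at ωB97M-V/def2-TZVP//B3LYP-D3(BJ)/def2-SVP in the gas phase, in enthalpy, above the minimum at the reactant end of the path. Free energy is the next kind, and the calculation places the saddle point at a barrier of 40.3 kcal/mol at ωB97M-V/def2-TZVP//B3LYP-D3(BJ)/def2-SVP in the gas phase, in free energy (harmonic, 1 atm), above the minimum at the reactant end of the path. The treatment of the low modes is the next setting, and it brings a barrier of 40.0 kcal/mol at ωB97M-V/def2-TZVP//B3LYP-D3(BJ)/def2-SVP in the gas phase, in free energy (low modes after Grimme, 1 atm), above the minimum at the reactant end of the path. The standard state comes last among the settings. With the harmonic modes, the step shows a barrier of 40.3 kcal/mol at ωB97M-V/def2-TZVP//B3LYP-D3(BJ)/def2-SVP in the gas phase, in free energy (harmonic, 1 M), above the minimum at the reactant end of the path. The low-mode treatment at that standard state gives a barrier of 40.0 kcal/mol at ωB97M-V/def2-TZVP//B3LYP-D3(BJ)/def2-SVP in the gas phase, in free energy (low modes after Grimme, 1 M), above the minimum at the reactant end of the path.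

Now the end of the path. The step has a -13.0 kcal/mol reaction energy at B3LYP-D3(BJ)/def2-SVP in the gas phase, in electronic energy, between the minima at the two ends of the path. The step shows a -14.8 kcal/mol reaction energy at ωB97M-V/def2-TZVP//B3LYP-D3(BJ)/def2-SVP in the gas phase, in electronic energy, between the minima at the two ends of the path.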